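Question: for the reaction `CCOc1cccc(-[n:7]2[n:2][n:3][c:4](C)[n:9]2)c1>>CCOc1cccc([N-:7][N+:9]#[C:4]C)c1.[N:2]#[N:3]`, which bonds change between the labelled atoms, and what barrier does the calculation give for the step?

Answer: in `CCOc1cccc(-[n:7]2[n:2][n:3][c:4](C)[n:9]2)c1` the ring nitrogen N7 carries an aryl group, a benzene ring with an ethoxy group meta to the point of attachment, and the ring carbon C4 carries a methyl group. The step drawn here, read from left to right, is a loss of dinitrogen from a 2,5-disubstituted tetrazole to a nitrile imine.

The tetrazole ring has five members, four nitrogens and one carbon. Going round it from the aryl-bearing atom, the order is N7, N2, N3, C4, N9, and N9 is bonded back to N7. N2, N3 and N9 carry no substituent, and each has two ring neighbours alone. The ring neighbours of C4 are N3 and N9; those of N7 are N2 and N9. The reactant as drawn has no formal charges.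

Two bonds break: C4-N3 and N7-N2. These two breaks open the ring and release the adjacent pair N2 and N3 as `[N:2]#[N:3]`, in which N2-N3 is a triple bond. The other three ring atoms make up the open chain of `C[C:4]#[N+:9][N-:7]c1cccc(OCC)c1`. In that chain C4-N9 is drawn as a triple bond, and C4 keeps its methyl group. N9 now bears a formal positive charge, and N7 bears a formal negative charge beside its aryl group. No new connection forms: every bond in the products joins atoms already bonded in the reactant. The ethoxy group, the benzene ring and the methyl group are drawn unchanged on both sides.

Geometries from B3LYP-D3(BJ)/def2-SVP; on them electronic energies in the gas phase, barriers from the minimum at the reactant end of the path. At B3LYP-D3(BJ)/def2-SVP this step's barrier is 39.7 kcal/mol, at ωB97M-V/def2-TZVP 47.1 kcal/mol: a move by +7.4 kcal/mol. The class's own record, 40 steps computed alike: a median move of +7.5 kcal/mol, eight of ten from +7.2 kcal/mol to +7.8 kcal/mol: this step lies inside that span. In eight of ten or more of these steps the class's median, added to the barrier at B3LYP-D3(BJ)/def2-SVP, gave the barrier at ωB97M-V/def2-TZVP to within 0.3 kcal/mol: on a next step of the class computed alike allow for that much. For this step too the sum came within the allowance: 47.2 kcal/mol, 0.1 kcal/mol from its barrier at ωB97M-V/def2-TZVP.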